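We start at the reactant end of the path, with the two partners as they stand on the left of this scheme: `CCCc1ccc[n:4]c1.C[C:7](=[O:5])[O:8][OH:2]>>CCCc1ccc[n+:4]([O-:2])c1.C[C:7]([OH:5])=[O:8]`. As drawn, from left to right, this step is an oxidation of a pyridine at nitrogen to its N-oxide by a peracid.

The pyridine partner is a six-membered ring with N4 as its nitrogen and a propyl chain on the ring carbon next but one to N4. The peracid carries a methyl group on C7, and C7 has a double bond to O5 and a single bond to O8. O8 is joined to O2, and O2 carries H2. On the right, O2 stands on N4, with a formal plus charge on N4 and a formal minus charge on O2. The former H2 now stands on O5, and C7 has its double bond to O8.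

Reading across, N4-O2 forms, H2-O5 forms, O2-H2 breaks and O2-O8 breaks. O2 stands in three of these bonds and H2 in two. Read as a transfer, O2 passes from O8 to N4, and H2 passes from O2 to O5. C7-O5 drops to a single bond and O8-C7 rises to a double bond.

Two conventions come in here. By bond order is meant the Wiberg bond order in the IAO basis, by charge the IAO charge. Energies are given in electronic energy at B3LYP-D3(BJ)/def2-SVP in the gas phase, unless something else is named, and a barrier is counted from the complex of the two partners.

We put our finger on N4 and O2, and on the oxygen O8 that O2 is joined to. Once 2% of the stretch of the path in which the bonds change lies behind, the electronic energy at B3LYP-D3(BJ)/def2-SVP in the gas phase has come to 17.6 kcal/mol above the complex of the two partners; N4-O2 measures 2.15 Å (bond order 0.12), H2-O5 measures 1.76 Å (0.09), O2-H2 measures 0.99 Å (0.74), O2-O8 measures 1.53 Å (0.84).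

Where along this stretch does the transition state lie? The transition state lies at 43% of the stretch of the path in which the bonds change. Which lengths and bond orders do N4-O2, H2-O5, O2-H2 and O2-O8 have at that place? Once 43% of the stretch of the path in which the bonds change lies behind, the electronic energy at B3LYP-D3(BJ)/def2-SVP in the gas phase has come to 25.6 kcal/mol above the complex of the two partners; N4-O2 measures 1.82 Å (bond order 0.49), H2-O5 measures 1.60 Å (0.17), O2-H2 measures 1.01 Å (0.69), O2-O8 measures 1.88 Å (0.45). How far have the bond changes come there, judged over the whole set? Judged by how far the bond changes have come at the transition state, 29% on average (under 40% early, over 60% late), the transition state is early; the per cent of the stretch says where it lies on the way, which is another measure.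

How high does that saddle stand? The calculation gives a 25.6 kcal/mol barrier above the complex of the two partners, in electronic energy at B3LYP-D3(BJ)/def2-SVP in the gas phase. Beside it stands a 31.1 kcal/mol barrier above the complex of the two partners, in electronic energy at ωB97M-V/def2-TZVP//B3LYP-D3(BJ)/def2-SVP in the gas phase.

Do these bonds change together or one after the other? Along the path O2-H2 lags behind O2-O8, and along the path N4-O2 changes before O2-H2. Along the path the bonds change in one stage.

We turn to H2, O5 and O2. Once 99% of the stretch of the path in which the bonds change lies behind, the electronic energy at B3LYP-D3(BJ)/def2-SVP in the gas phase has come to 5.5 kcal/mol below the complex of the two partners; N4-O2 measures 1.37 Å (bond order 1.13), H2-O5 measures 1.08 Å (0.62), O2-H2 measures 1.47 Å (0.23), O2-O8 measures 2.31 Å (0.02). At 99% of that stretch the path is not yet at its end: the energy there lies 26.0 kcal/mol above the minimum at the product end of the path. The calculation finds a reaction energy of -31.5 kcal/mol between the minima at the two ends of the path, in electronic energy at B3LYP-D3(BJ)/def2-SVP in the gas phase.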